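`F[C:7](=[CH2:4])[CH:1]=[O:5].CCO[CH:9]=[CH2:2]>>CCO[C@@H:9]1[CH2:4][C:7](F)=[CH:1][O:5][CH2:2]1`

`Br[C:7](=[CH2:4])[CH:1]=[O:5].CCO[CH:9]=[CH2:2]>>CCO[C@@H:9]1[CH2:4][C:7](Br)=[CH:1][O:5][CH2:2]1`

Each of the two reactions drawn here, read from left to right, is a hetero-Diels-Alder reaction of a heterodiene with an alkene.

What stays the same in both: the alkene, ethyl vinyl ether, with the ethoxy group on C9 and a methylene end at C2, and the skeleton of the heterodiene, the four-atom chain O5, C1, C7, C4. O5 is the aldehyde oxygen, double-bonded to C1; C1 is joined to C7, and C7 is double-bonded to the methylene carbon C4. Two new bonds form, C4-C9 and O5-C2, and no bond is lost. C1-O5 drops to a single bond, C4-C7 drops to a single bond, C9-C2 drops to a single bond, and C7-C1 rises to a double bond. The one thing changed is the halogen on C7: fluorine in the fluoro member, bromine in the bromo member. C7 takes no new bond to the alkene. It sits inside the chain, directly bonded to C4, which is one end of the new bond C4-C9, and C1 lies between it and O5. Each product is a six-membered ring of C9, C4, C7, C1, O5 and C2, with one ring oxygen. The ethoxy group stays on C9, now a stereocentre, and the halogen stays on C7, part of the ring's one double bond, C7-C1.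

A barrier means, for both members, the height above the separated molecules; which barrier is the lower is said only for gaps over 1.0 kcal/mol; every barrier below is computed at B3LYP-D3(BJ)/def2-SVP in the gas phase; both kinds of energy are computed on one set of geometries, optimised at B3LYP-D3(BJ)/def2-SVP, with the harmonic frequencies from there; 298.15 K and 1 atm, ideal gas, are the conditions of the free energies; two freely moving molecules have become one body at the saddle point, which trades translation and rotation for vibration, and the free energy counts this trade where the electronic energy does not.

For the fluoro member the barrier in electronic energy is 24.8 kcal/mol, for the bromo member it is 21.3 kcal/mol; between the two lies a gap of 3.5 kcal/mol, the bromo member being the lower.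

In free energy one finds a barrier of 39.3 kcal/mol for the fluoro member and of 35.8 kcal/mol for the bromo member, a gap of 3.5 kcal/mol with the bromo member as the lower.

Between electronic energy and free energy the two barriers move by +14.5 kcal/mol (the fluoro member) and +14.5 kcal/mol (the bromo member); the gap, the bromo member's barrier less the fluoro member's, stays at -3.5 kcal/mol: unchanged to the tenth.

Among 110 counted pairs that 138 reactions of the class form, the sizes of the moves have these medians: 14.5 kcal/mol for a barrier, 0.2 kcal/mol for a gap; for eight of ten gaps the move is 0.4 kcal/mol or less; counted over the 65 pairs whose gap is called in electronic energy: the same order in free energy in 64, the other order in none, too close to call in 1; the count takes in this pair too.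

When a further pair of the class is taken up, take the gap in electronic energy as the estimate of the gap in free energy, usually to within 0.4 kcal/mol; the barriers themselves move at least twice as far: 14.5 kcal/mol in the median against 0.2 kcal/mol; what is counted is what the change of the kind of energy does to a pair's gap, not the error of the harmonic treatment.

Worked on this pair: a move of 0.0 kcal/mol, within the allowance of 0.4 kcal/mol; the order of the two holds, with the bromo member the lower in electronic energy as in free energy.

How often such an estimate holds was counted on some computed cases of the class; for further cases it may hold less often.

Outside that comparison, on the same geometries, the more reliable ωB97M-V/def2-TZVP gives electronic barriers of 32.6 kcal/mol for the fluoro member and 28.8 kcal/mol for the bromo member.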